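Student: What happens to a computed barrier on the way from electronic energy to free energy, and how does that look for two quite different reactions?

Tutor: Let us put two reactions next to each other, the first `C1[C:13](=[O:5])[CH2:9][CH:11]1[OH:15]>>C([C:13]([OH:5])=[CH2:9])[CH:11]=[O:15]` and the second `C[C:7](O)=[O:16].C=[C:4]=[CH:2][NH2:6]>>[H]/[N:6]=[CH:2]/[C:4](=C)[C:7](C)(O)[OH:16]`. They share no molecule, and we read each one off its drawing before any energy comes in.

Start with the first reaction. One molecule goes in, `C1[C:13](=[O:5])[CH2:9][CH:11]1[OH:15]`. It is a ring of four carbon atoms that carries a ketone group on one side and a hydroxyl group on the opposite carbon. C13 is the ketone carbon and O5 its oxygen. Next to C13 in the ring stands the methylene carbon C9, then C11, which bears the hydroxyl group made of O15 and H15. An unlabelled methylene carbon joins C11 back to C13.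

What changes? The hydrogen H15 moves from one oxygen to the other: O15-H15 breaks and O5-H15 forms. The ring bond C11-C9 breaks, and with that the ring is open. The neighbouring bonds adjust in the same step: O15-C11 rises to a double bond, C13-C9 rises to a double bond, and C13-O5 drops to a single bond. The product `C([C:13]([OH:5])=[CH2:9])[CH:11]=[O:15]` is an open chain. C11 and O15 now make up an aldehyde group. C13 bears a hydroxyl group and a double bond to the terminal methylene C9, an enol. The unlabelled methylene carbon links these two ends. At the transition state the reacting atoms H15, O5, C13, C9, C11 and O15 form a ring of six atoms. How high is the climb, and in which kind of energy?

The level is ωB97M-V/def2-TZVP on geometries from B3LYP-D3(BJ)/def2-SVP in the gas phase throughout; the first reaction's barriers are counted from the minimum at the reactant end of the path, the second's from the separated molecules. Temperature 298.15 K; zero-point and thermal terms from the frequencies at B3LYP-D3(BJ)/def2-SVP. The first reaction's barrier in kcal/mol: electronic energy 36.5; with zero-point energy 35.5; enthalpy 35.1; free energy (harmonic, 1 atm) 36.2; free energy (low modes after Grimme, 1 M) 36.1.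

Now the second reaction. Two molecules go in. One is acetic acid, `C[C:7](O)=[O:16]`, with the carboxyl carbon C7 and its doubly bonded oxygen O16. The other is `C=[C:4]=[CH:2][NH2:6]`, an allene with an amino group at one end. C4 is the central carbon of the allene, C2 the end carbon that bears the nitrogen N6, and H6 is one of the hydrogens on N6.

Which bonds change here? The two molecules are joined through carbon: C7-C4 forms. The hydrogen H6 passes from nitrogen to oxygen: N6-H6 breaks and O16-H6 forms. Along the way C2-C4 drops to a single bond, N6-C2 rises to a double bond, and C7-O16 drops to a single bond. The single product is `[H]/[N:6]=[CH:2]/[C:4](=C)[C:7](C)(O)[OH:16]`. N6 and C2 now make up an imine group. C4 keeps its double bond to the unlabelled terminal methylene. C7 has four single bonds, to its methyl group, to C4 and to two hydroxyl groups, one of them made of O16 and H6. At the transition state the reacting atoms C7, C4, C2, N6, H6 and O16 form a ring of six atoms.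

The second reaction's barrier in kcal/mol: electronic energy 22.9; with zero-point energy 23.7; enthalpy 22.6; free energy (harmonic, 1 atm) 36.8; free energy (low modes after Grimme, 1 M) 35.1.

Read the two drawings side by side. In each, a hydrogen leaves one heteroatom and ends on an oxygen that was doubly bonded to carbon at the start, and that oxygen ends as part of a hydroxyl group. In each, the reacting atoms close a ring of six at the transition state. There the likeness stops. One reaction gives up a carbon-carbon bond and opens a small ring, while the other makes a carbon-carbon bond between two open chains. One has oxygen alone as its heteroatom, and the other brings in nitrogen. One starts from a ketone, the other from a carboxylic acid and an allene.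

Counting the molecules and looking at the hydrogens, two molecules go into the second reaction, one into the first reaction; in both a hydrogen is among the atoms whose bonds form or break. Which way does the zero-point energy move each barrier? In the calculation, adding zero-point energy moves the first reaction's barrier by -1.0 kcal/mol and the second reaction's by +0.8 kcal/mol: the first reaction's step is the lower by 1.8 kcal/mol. Which of the steps from one kind of energy to the next has the greatest size? The largest single step in size is the same in both reactions, the entropy term: +1.1 kcal/mol in the first, +14.2 kcal/mol in the second. Looking at that step by itself, from enthalpy to free energy (harmonic, 1 atm) the second reaction's barrier shifts by +14.2 kcal/mol and the first reaction's by +1.1 kcal/mol; 13.1 kcal/mol lies between the two steps, and the higher one is the second reaction's. The fifth kind of energy also changes the standard state. Moving the standard state from 1 atm to 1 M lowers the free-energy barrier by 1.9 kcal/mol at 298.15 K (RT ln 24.46) where two molecules become one saddle point, as in the second reaction, and leaves it as it is where one species goes in, as in the first reaction. Where do the two barriers stand at the start and at the end of the walk? By the computed numbers, the first reaction's barrier is the higher in both: by 13.6 kcal/mol in electronic energy and by 1.0 kcal/mol in free energy (low modes after Grimme, 1 M), a gap narrower by 12.6 kcal/mol. How does the step from enthalpy to free energy look in other pairs of one molecule against two? The step from enthalpy to free energy is the higher for the reaction from two molecules, as in 100 of 100 pairs of this kind. Where two molecules must meet, the saddle point has less freedom of motion than the separate molecules; the entropy lost, times the temperature, adds to the free-energy barrier.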